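`CC[C:2](Cc1c(OC)cc(=O)oc1C)=[O:3].[RuH:4]<-1<-2<-3<-4<-5<-6([N](S(c7ccc(cc7)C)(=O)=O)CC[NH2:5]6)<-[cH]6[cH]5[c]1([cH]2[cH]3[c]64C(C)C)C`

The organic partner is a ketone: its carbonyl carbon C2, double-bonded to O3, carries an ethyl group and a methylene link to an unsaturated lactone ring with methoxy and methyl substituents. In the drawing it is bonded to no metal atom and stands as a separate molecule beside the ruthenium complex. The step reads `CC[C:2](Cc1c(OC)cc(=O)oc1C)=[O:3].[RuH:4]<-1<-2<-3<-4<-5<-6([N](S(c7ccc(cc7)C)(=O)=O)CC[NH2:5]6)<-[cH]6[cH]5[c]1([cH]2[cH]3[c]64C(C)C)C>>CC[C@H:2](Cc1c(OC)cc(=O)oc1C)[OH:3].[Ru:4]<-1<-2<-3<-4<-56([N](S(=O)(c7ccc(C)cc7)=O)CC[NH:5]6)<-[c]6(C)[cH]1[cH]5[c]4([cH]2[cH]36)C(C)C`. The step is the reduction of a carbonyl group by a ruthenium hydride and the amine bound beside it. Arrows in the drawing mark ligand atoms that lend electrons to the metal, and neighbouring carbons with arrows are held side-on as one unit. OrbMol v2 (a neural network potential) yielded both geometries and energies. In the starting complex Ru4 bears cymene and a tosylated ethylenediamine. Both nitrogens of the diamine are bonded to Ru4; the sulfonyl group sits on one of them, and N5 carries H5 together with a second hydrogen, while H4 is bonded to the metal. As the drawing has it, C2-H4 and O3-H5 form while Ru4-H4 and N5-H5 break. After the step, C2 is a stereocentre bearing the former H4 and a hydroxyl group made of O3 and the former H5, and the metal keeps its arene and diamine, with N5 now holding a single hydrogen. At the start and at the end the two drawn molecules lie together as one complex. The drawing leaves questions open. Do H4 and H5 travel in one stage, or does an ion pair stand between? Which hydrogen is ahead at the saddle point? What energy does the path demand, up to the saddle point and on to the end? No bond lengths are given for the start and the end, as too few were checked. C2-H4 reads 1.23 Å in the transition state, and at the transition state Ru4-H4 is 1.92 Å. N5-H5 is 1.17 Å at the saddle, and O3-H5 is 1.34 Å at the saddle. The hydride still bridges metal and carbon at the saddle point, nearer to carbon, while the proton is on the move. For the framework, at the transition state O3-C2 comes to 1.33 Å, and Ru4-N5 comes to 2.09 Å at the saddle point. For the travelling hydrogens, the angle Ru4-H4-C2 measures 148° in the transition structure, and the angle N5-H5-O3 measures 164° at the saddle point. The path runs through to the alcohol, and it is less sure that no ion pair, with the hydride alone moved, lies on the way behind a saddle point of its own. OrbMol v2 approximates ωB97M-V/def2-TZVPD; a small network taught at that level on like steps corrected the electronic energies. Electronic energies hold no zero-point energy, while a hydrogen moves in this step. The zero is the starting minimum, with gas-phase electronic energy. The path crosses a 17.6 kcal/mol barrier. Just one starting arrangement and conformer of the partners was followed. The end lies 4.3 kcal/mol above the start.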